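Let us start with what you can read straight off the drawing. One partner is `CC[C:1]#[N+:7][O-:6]`, a chain of three reacting atoms: C1 carries an ethyl group and is triply bonded to N7, which bears a formal positive charge, and N7 is bonded to O6, which bears the formal negative charge. The other partner is `COC(=O)[C:5]#[C:4]C(F)(F)F`, an alkyne. Which groups sit on its two carbons? C4 carries the trifluoromethyl group, C5 carries the methyl ester group.

Now look at the product, `CC[c:1]1[n:7][o:6][c:5](C(=O)OC)[c:4]1C(F)(F)F`. It holds a ring of five atoms as drawn. What had to happen for that? C1-C4 forms and O6-C5 forms, so the ethyl-bearing carbon ends up next to the trifluoromethyl-bearing carbon, and the oxygen ends up next to the ester-bearing carbon. Inside the two partners, the C1-N7 triple bond drops to a double bond and the C4-C5 triple bond drops to a double bond. At the transition state the reacting atoms form a ring of five atoms.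

That leaves you with questions that the drawing alone cannot settle. How high is the climb? Where on the path does the transition state lie? How long are the two new bonds at a point near the top, and how do they stand near the product end? Does anything sit between reactants and product?

You need two conventions in hand to follow the path. On energies, the level is B3LYP-D3(BJ)/def2-SVP in the gas phase and the energies are given in electronic energy, unless something else is named; a barrier is counted from the complex of the two partners. On bonding, charges are IAO charges and bond orders are Wiberg bond orders in the IAO basis.

Take the last question to begin with, the shape of the whole route: the path runs in one stage.

Now walk from the reactant end. Keep your eye on the two gaps that have to close, the one from the carbon end of the three-atom chain to the alkyne and the one from its oxygen end. In the computed path, at 24% of the stretch of the path in which the bonds change the electronic energy at B3LYP-D3(BJ)/def2-SVP in the gas phase is 11.9 kcal/mol above the complex of the two partners, with C1-C4 at 2.26 Å (bond order 0.23), O6-C5 at 2.36 Å (0.16).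

Where is the top? A little further on: the transition state comes at 28% of the stretch of the path in which the bonds change, and judged by how far the bond changes have come, the transition state is early. The path's own saddle point corresponds to a barrier of 12.1 kcal/mol in electronic energy above the complex of the two partners at B3LYP-D3(BJ)/def2-SVP in the gas phase. Energies recomputed on the same geometries give a barrier of 14.5 kcal/mol in electronic energy above the complex of the two partners at ωB97M-V/def2-TZVP//B3LYP-D3(BJ)/def2-SVP in the gas phase.

How far along does each new bond reach the midpoint of its change? For the carbon end, C1-C4 reaches half of its change at 49% of the stretch of the path in which the bonds change. For the oxygen end, O6-C5 reaches half of its change at 61% of that stretch.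

What remains to look at? Go on to the product end of the stretch and look again at the same two distances and their bond orders, now as sides of the ring, and at the energy that goes with them: at 97% of the stretch of the path in which the bonds change the electronic energy at B3LYP-D3(BJ)/def2-SVP in the gas phase is 54.7 kcal/mol below the complex of the two partners, with C1-C4 at 1.51 Å (bond order 1.14), O6-C5 at 1.44 Å (1.07).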